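`[Pd+:2]<-1(<-[P:5](CC[P:4]1(c1ccccc1)c1ccccc1)(c1ccccc1)c1ccccc1)[C@@H:1](C(OC)=O)[CH2:6]c1sc2nc(O)c(c(c2c1C)O)-c1ccccc1`

The organic partner is an alkyl group held on Pd2 through C1, which carries a methyl ester and its own hydrogen, while the neighbouring C6 bears H6 and a thiophene ring fused to a pyridine ring. The pyridine ring holds hydroxyl groups and a phenyl group, and the thiophene ring holds a methyl group. The step runs as drawn: `[Pd+:2]<-1(<-[P:5](CC[P:4]1(c1ccccc1)c1ccccc1)(c1ccccc1)c1ccccc1)[C@@H:1](C(OC)=O)[CH2:6]c1sc2nc(O)c(c(c2c1C)O)-c1ccccc1>>[PdH+:2]<-1<-2(<-[P:4](c3ccccc3)(CC[P:5]1(c1ccccc1)c1ccccc1)c1ccccc1)<-[CH:1](C(OC)=O)=[CH:6]2c1c(c2c(s1)nc(O)c(-c1ccccc1)c2O)C`. In kind, the step is a beta-hydride elimination at cationic palladium. In the starting complex Pd2 bears bis(diphenylphosphino)ethane. The system holds a single positive charge, and no counterion was included. The source of the geometries and energies is OrbMol v2, a neural network potential. By the drawing, Pd2-H6 forms, and C6-H6 breaks; C6 joins Pd2 as part of the bound alkene. It is not drawn, but at the start H6 and C6 are already held by Pd2, an agostic contact. The ester stays on C1 and the fused rings stay on C6 from start to end.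

Which group faces which across the metal, and does that arrangement hold throughout? At the start C1 stands across Pd2 from P5, at the end the former H6 from P4, and no rearranged form was computed. On which sides of the new alkene do the ester and the fused rings come to lie? The bound alkene ends with its two groups on opposite sides of the double bond. How far does H6 travel from C6 on the way to the top, and how soon does Pd2 take it up? C6-H6 is 1.21 Å at the outset and 1.71 Å at the top, and at the top Pd2-H6 is 1.59 Å, at the finish 1.57 Å. Does the metal keep C6 in reach during the transfer? Pd2-C6 passes from 2.32 Å at the outset to 2.28 Å at the top. What becomes of the bonds from Pd2 to C1 and from C1 to C6? Pd2-C1 runs from 2.06 Å at the outset to 2.16 Å at the top and to 2.29 Å at the finish, and C1-C6 runs from 1.49 Å through 1.41 Å at the top to 1.37 Å. How do the phosphorus atoms answer, and does the angle at the metal move? Pd2-P4 runs from 2.26 Å at the outset to 2.32 Å at the top and to 2.36 Å at the finish, while Pd2-P5 goes from 2.32 Å through 2.26 Å at the top to 2.23 Å. At the top the angle C1-Pd2-P4 comes to 100°; it is 100° at the outset and 93° at the finish.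

What does the step cost in energy? OrbMol v2 aims to copy ωB97M-V/def2-TZVPD; a small network taught at this level on like steps corrected the electronic energies. Electronic energies include no zero-point energy, while a hydrogen moves in this step. Gas-phase electronic energy is meant, counted from the starting minimum, if nothing else is said. The step takes a climb of 3.9 kcal/mol in electronic energy to the saddle point. One starting conformer lies behind the barrier. The calculation also gives 3.7 kcal/mol as the free energy of activation at 298 K and one atmosphere (low modes treated after Grimme). The correction enters the electronic energy only, and the thermal terms are the potential's own. The end minus the start is 0.2 kcal/mol in electronic energy, too little to call one the lower. In free energy at 298 K the end lies at 1.1 kcal/mol against the start. Only this one step of the cycle was computed.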